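`COC(=O)[C:1](/[CH:7]=[CH:5]/c1ccc(Br)cc1)=[N+:9]=[N-:2]`

C1 carries the ester group and the diazo nitrogens N9 and N2. Next to it stands C7, doubly bonded to C5, and C5 carries the bromophenyl group. As drawn, the reaction is `COC(=O)[C:1](/[CH:7]=[CH:5]/c1ccc(Br)cc1)=[N+:9]=[N-:2]>>COC(=O)[C:1]1=[CH:7][C@@H:5](c2ccc(Br)cc2)[N:2]=[N:9]1`.

As drawn, from left to right, this step is a 1,5-electrocyclisation of a vinyldiazo compound to a 3H-pyrazole.

The one new bond is C5-N2. C5-C7 and C1-N9 drop to single bonds and C7-C1 rises to a double bond. The product holds a five-membered ring. What has to be known? How high the climb is, and where the step ends.

The forecaster reasoned that the diazo and vinyl units must turn into a cisoid arrangement. It reasoned that N2 must bend in toward C5. It thought that this geometric demand would help set the barrier. It expected a partial loss of the stabilisation of the diazo group to add to that demand. For the energy of the step, it expected the new carbon-nitrogen sigma bond and the loss of the linear diazo unit to count in favour. It expected the lost carbon-nitrogen double-bond character and the new ring to count against. The forecaster concluded that the step should run downhill.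

A height means nothing until its convention is stated: energies are given in electronic energy at ωB97M-V/def2-TZVP//B3LYP-D3(BJ)/def2-SVP in the gas phase, unless something else is named, and a barrier is counted from the minimum at the reactant end of the path. On that footing the step faces a barrier of 27.9 kcal/mol in electronic energy above the minimum at the reactant end of the path at ωB97M-V/def2-TZVP//B3LYP-D3(BJ)/def2-SVP in the gas phase.

The blind forecast of 23.0 kcal/mol for the barrier in electronic energy above the minimum at the reactant end of the path at ωB97M-V/def2-TZVP//B3LYP-D3(BJ)/def2-SVP in the gas phase lies 4.9 kcal/mol under the calculated value.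

But is a bare electronic figure the right one to quote? The zero-point term brings a barrier of 26.9 kcal/mol in electronic energy with zero-point energy above the minimum at the reactant end of the path at ωB97M-V/def2-TZVP//B3LYP-D3(BJ)/def2-SVP in the gas phase. Enthalpy brings a barrier of 26.2 kcal/mol in enthalpy above the minimum at the reactant end of the path at ωB97M-V/def2-TZVP//B3LYP-D3(BJ)/def2-SVP in the gas phase.

What, then, is the quantity usually asked for? The free energy of activation is the difference in free energy between the saddle point and the reactant minimum, at a stated temperature and standard state. The harmonic treatment yields a barrier of 28.1 kcal/mol in free energy (harmonic, 1 atm) above the minimum at the reactant end of the path at ωB97M-V/def2-TZVP//B3LYP-D3(BJ)/def2-SVP in the gas phase.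

Does the handling of the low modes matter? Here the calculation has a barrier of 27.8 kcal/mol in free energy (low modes after Grimme, 1 atm) above the minimum at the reactant end of the path at ωB97M-V/def2-TZVP//B3LYP-D3(BJ)/def2-SVP in the gas phase. The other standard state, with the harmonic treatment, yields a barrier of 28.1 kcal/mol in free energy (harmonic, 1 M) above the minimum at the reactant end of the path at ωB97M-V/def2-TZVP//B3LYP-D3(BJ)/def2-SVP in the gas phase.

Next, how much hangs on the method? Across the methods, the barrier in electronic energy above the minimum at the reactant end of the path in the gas phase, always with the saddle point and the minima on both sides as optimised at B3LYP-D3(BJ)/def2-SVP, comes to 27.7 kcal/mol at B3LYP-D3(BJ)/def2-SVP, 25.0 kcal/mol at B3LYP-D3(BJ)/6-31G(d), 27.1 kcal/mol at B3LYP-D3(BJ)/def2-TZVP, 29.2 kcal/mol at M06-2X/6-31G(d) and 27.9 kcal/mol at ωB97M-V/def2-TZVP.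

And what of a surrounding continuum? For acetonitrile, going from the gas phase to the SMD (solvation model based on density) continuum model of acetonitrile at B3LYP-D3(BJ)/def2-SVP, in electronic energy, lowers the barrier, counted from the minimum at the reactant end of the path, by 1.3 kcal/mol. For toluene, going from the gas phase to the SMD (solvation model based on density) continuum model of toluene at B3LYP-D3(BJ)/def2-SVP, in electronic energy, moves the barrier, counted from the minimum at the reactant end of the path, by 0.6 kcal/mol, which counts as about the same.

Where does the step lead? The step ends with a -2.2 kcal/mol reaction energy in electronic energy between the minima at the two ends of the path at ωB97M-V/def2-TZVP//B3LYP-D3(BJ)/def2-SVP in the gas phase.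

The blind forecast of -17.0 kcal/mol for the reaction energy in electronic energy between the minima at the two ends of the path at ωB97M-V/def2-TZVP//B3LYP-D3(BJ)/def2-SVP in the gas phase lies 14.8 kcal/mol under the calculated value.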